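A: Look at `CC[N:5]1[C@H](C)[CH2:8]1` next to `CC[NH+:5]1[C@H](C)[CH-:8]1`. The hydrogen H8 sits on the ring carbon C8 in the reactant and on the ring nitrogen N5 in the product. C8-H8 breaks, N5-H8 forms. Which other reactions change the same two bonds, and can they tell us the barrier in advance?

B: Let me read the drawings again. N5 and C8 are direct neighbours in a three-membered ring, with an ethyl group on N5. In the product N5 carries a formal positive charge and C8 a formal negative one. The skeleton is as it was. What shape do the reacting atoms take on the way?

A: N5, H8 and C8 form a ring of three atoms at the transition state. Now to the reference group.

B: What makes it one class, and how many reactions are counted?

A: Here is the definition, then the count.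

The class is defined by the bonds that form and break (N5-H8 forms, and C8-H8 breaks), by one reactant molecule and by the data set of Grambow, Pattanaik and Green, computed anew at B3LYP-D3(BJ)/def2-SVP; nothing else is shared by rule. The numbers of the class are counted over 52 of the reactions of this class from the data set of Grambow, Pattanaik and Green that we have computed anew, drawn by lot, each with a path of our own that joins its two ends.

B: Then the ring and the ethyl group belong to our case alone. Ahead of the anchor itself, two things. What kind of energy is meant?

A: Unless something else is named, an energy here is an electronic energy at ωB97M-V/def2-TZVP on geometries from B3LYP-D3(BJ)/def2-SVP in the gas phase, and a barrier is counted from the minimum at the reactant end of the path.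

B: And how close does such a card come when it is tested on its own members?

A: The test yields a mean absolute error of 7.1 kcal/mol for the card's own estimate of the barrier in electronic energy (the median of the other members), each member left out in turn. As a count of close hits, for 25% of the members the left-out estimate lies within two kcal/mol of the calculated barrier.

B: Good to have that in view. Where does the anchor lie?

A: The card has a median barrier of the class of 75.6 kcal/mol in electronic energy above the minimum at the reactant end of the path. The spread around it is marked by a 10th-percentile barrier of the class of 66.1 kcal/mol and a 90th-percentile barrier of the class of 88.1 kcal/mol.

B: That median is a number of the card, and our own barrier is still open. What does the card say for our reaction, and how did that turn out?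

A: Held against the result, the class card's estimate of 75.7 kcal/mol for the barrier in electronic energy above the minimum at the reactant end of the path at ωB97M-V/def2-TZVP//B3LYP-D3(BJ)/def2-SVP in the gas phase, made without this reaction, came out 9.3 kcal/mol too high.

B: And the value for the case itself?

A: For this hydrogen shift the calculation finds a 66.4 kcal/mol barrier in electronic energy above the minimum at the reactant end of the path at ωB97M-V/def2-TZVP//B3LYP-D3(BJ)/def2-SVP in the gas phase. The charge-separated product comes with a reaction energy of 49.8 kcal/mol in electronic energy between the minima at the two ends of the path at ωB97M-V/def2-TZVP//B3LYP-D3(BJ)/def2-SVP in the gas phase.

B: Where on the path does the saddle point stand?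

A: According to the path, the saddle point is late.

B: Then the lengths. What do the transition states of the class show for the two bonds?

A: They show a median N5-H8 length of 1.18 Å at the transition states of the class and a median C8-H8 length of 1.39 Å.

B: And the card's values for our two bonds, again made with our reaction left aside?

A: For the bond to nitrogen, the class card's estimate of 1.19 Å for N5-H8 at the transition state, made without this reaction, came out 0.04 Å too long. For the bond to carbon, the class card's estimate of 1.39 Å for C8-H8 at the transition state, made without this reaction, came out 0.02 Å too short.

B: What are the lengths in the optimised saddle point itself?

A: It has 1.15 Å for N5-H8 and 1.41 Å for C8-H8 at the transition state.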